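Reading `C[C@:7]1([CH:3]=O)[CH:2]=[CH:4][CH:1]=[C:6]1C=O>>C[C:7]1=[C:6](C=O)[CH:1]=[CH:4][C@@H:2]1[CH:3]=O` as drawn, C7 bears a methyl group and the formyl carbon C3, and its ring neighbour C6 bears a second formyl group. The step drawn here, read from left to right, is a [1,5]-sigmatropic shift of an acyl group around a cyclopentadiene ring.

The reactant is a five-membered carbocycle with C7, C2, C4, C1 and C6 in that order round the ring, and it carries no formal charge. The ring double bonds are C2-C4 and C1-C6. C7 has four carbon neighbours: the methyl carbon, C3, and the ring atoms C2 and C6. It is the stereocentre of the reactant. C2, C4 and C1 each carry one hydrogen. C3 is a formyl carbon, with one hydrogen, a double bond to oxygen and a single bond to C7.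

The shift itself takes one sigma bond away and puts one in its place: C3-C7 breaks and C3-C2 forms. C2 and C6 are the two ring neighbours of C7, so the formyl group lands on the neighbour that carries a hydrogen. The double bonds of the ring change places as well. C2-C4 drops to a single bond, and so does C1-C6. C7-C6 rises to a double bond, and C4-C1 rises to a double bond. Both carbon-oxygen double bonds stay as drawn, and the methyl group and the second formyl group keep their ring atoms.

The product is an isomer of the reactant with the ring still five-membered. Its new stereocentre is C2, which bears a hydrogen and the formyl group, and its new double bond C7-C6 has the methyl group on one end and the second formyl group on the other.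

The geometries come from B3LYP-D3(BJ)/def2-SVP; the barriers, electronic energies in the gas phase, count from the reactant at its lowest located minimum. Between B3LYP-D3(BJ)/def2-SVP and B3LYP-D3(BJ)/def2-TZVP this step's barrier moves by -0.2 kcal/mol: from 14.5 kcal/mol to 14.3 kcal/mol. Of its class 136 steps are computed alike: for them that move has a median of +0.3 kcal/mol, and eight of ten lie between -0.4 kcal/mol and +0.8 kcal/mol: this step lies inside that span. Between B3LYP-D3(BJ)/def2-SVP and B3LYP-D3(BJ)/def2-TZVP the class's median move is small, +0.3 kcal/mol: on a next step of this class computed alike it is the allowance that counts: 0.7 kcal/mol around the barrier at B3LYP-D3(BJ)/def2-SVP with the median added, as in eight of ten or more of these steps. For this step the sum is 14.8 kcal/mol and the barrier at B3LYP-D3(BJ)/def2-TZVP 14.3 kcal/mol: 0.5 kcal/mol apart, within the allowance; without the median added the miss is 0.2 kcal/mol; this step is one of the 136 steps counted.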